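`COC[C:2]1([C:4](=O)[N:6]=[N+:9]=[N-:1])CC1`

What does exchanging the methoxymethyl group on C2 for a 3-pyridyl group do to the barrier of the reaction below?

The reaction as drawn for the methoxymethyl member is `COC[C:2]1([C:4](=O)[N:6]=[N+:9]=[N-:1])CC1>>COC[C:2]1([N:6]=[C:4]=O)CC1.[N:9]#[N:1]`, and the 3-pyridyl member starts from `[N-:1]=[N+:9]=[N:6][C:4](=O)[C:2]1(c2cccnc2)CC1`. C2 is a carbon of a cyclopropane ring and bears the varied group and the carbonyl carbon C4. C4 carries the azide chain N6, N9 and N1. The methoxymethyl group joins C2 through a saturated carbon that bears the ether oxygen, and the 3-pyridyl group joins C2 directly through a carbon of its ring. C2-N6 forms, C2-C4 breaks and N6-N9 breaks, so dinitrogen leaves and the isocyanate remains. The varied group therefore sits on an atom that both forms a bond and breaks one.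

The forecaster pictured C2 partly bonded to both C4 and N6 and carrying a share of positive character at the transition state. It reasoned that the pi system of the 3-pyridyl ring would overlap with the developing empty orbital on C2 and spread the charge. The forecaster argued that the methoxymethyl group would offer no such overlap and that its oxygen would pull weakly through the bonds. The forecaster reasoned that the ring nitrogen would weaken the help of the pyridyl ring and that the rearrangement would respond mildly to remote substitution. It expected the 3-pyridyl member to have the lower barrier and the methoxymethyl member the higher one, with a moderate gap between them.

Energies are given in electronic energy at ωB97M-V/def2-TZVP//B3LYP-D3(BJ)/def2-SVP in the gas phase, unless something else is named, and a barrier is counted from the reactant at its lowest located minimum. On the direction of the effect: the blind forecast that the 3-pyridyl member would have the lower barrier holds: the barrier in electronic energy above the reactant at its lowest located minimum at ωB97M-V/def2-TZVP//B3LYP-D3(BJ)/def2-SVP in the gas phase for the 3-pyridyl member, 30.4 kcal/mol, is lower than that for the methoxymethyl member, 32.3 kcal/mol. The blind forecast of 1.5 kcal/mol for the gap by which the 3-pyridyl member would lie below the other, both barriers taken in electronic energy above the reactant at its lowest located minimum at ωB97M-V/def2-TZVP//B3LYP-D3(BJ)/def2-SVP in the gas phase, came out 0.4 kcal/mol too small, which counts as a hit. Stated from one member to the other, the barrier in electronic energy above the reactant at its lowest located minimum at ωB97M-V/def2-TZVP//B3LYP-D3(BJ)/def2-SVP in the gas phase of the 3-pyridyl member lies 1.9 kcal/mol below that of the methoxymethyl member.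

For the two transition states, by bond order is meant the Wiberg bond order in the IAO basis, by charge the IAO charge, at B3LYP-D3(BJ)/def2-SVP. The transition state is early in both members. The varied group stands on C2. The bond to ask about now is C2-N6, the new bond at C2. At the transition state of the methoxymethyl member, N6-N9 is further along than C2-N6, and at the transition state of the 3-pyridyl member, C2-N6 is less advanced than N6-N9. Then comes C2-C4, the bond that breaks at C2. At the transition state of the methoxymethyl member, N6-N9 is further along than C2-C4, and N6-N9 is further along than C2-C4 at the transition state of the 3-pyridyl member. Across the reacting atoms, the two members are about the same in the share of its change in bond order that C2-N6 has made, the share of its change in bond order that C2-C4 has made, the share of its change in bond order that N6-N9 has made, the charge on C2, the charge on C4, the charge on N6 and the charge on N9, all at the transition state.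

Computed for the whole step, the reaction energy in electronic energy between the separate, relaxed molecules of the two sides at ωB97M-V/def2-TZVP//B3LYP-D3(BJ)/def2-SVP in the gas phase for the methoxymethyl member, -51.2 kcal/mol, is lower than that for the 3-pyridyl member, -49.8 kcal/mol. The geometry calculations give their own pair of barriers: the barrier in electronic energy above the reactant at its lowest located minimum at B3LYP-D3(BJ)/def2-SVP in the gas phase for the 3-pyridyl member, 38.2 kcal/mol, is lower than that for the methoxymethyl member, 41.2 kcal/mol.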